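Which bonds have to be made and broken in `O=[C:2]=[C:3](C(F)(F)F)C(F)(F)F.[CH:7]#[CH:6]>>O=[C:2]1[C:3](C(F)(F)F)(C(F)(F)F)[CH:6]=[CH:7]1`? As drawn, from left to right, this step is a [2+2] cycloaddition of a ketene with an alkyne to a cyclobutenone. Two bonds form, C3-C6 and C2-C7, and no bond breaks outright: two others each give up one bond order. C2-C3 drops to a single bond, and C6-C7 drops from a triple to a double bond. How many atoms are involved in these changes? Four carbons: C2, C3, C6 and C7. The oxygen and the fluorines appear in no bond that changes.

Now take the molecules in turn. What is the ketene `O=[C:2]=[C:3](C(F)(F)F)C(F)(F)F` made of? It has a chain of three heavy atoms, the oxygen, C2 and C3, joined by two double bonds. C2 carries the oxygen and C3 and nothing else. C3 bears two trifluoromethyl groups and no hydrogen. And the alkyne `[CH:7]#[CH:6]`? It is acetylene: C6 and C7 are joined by a triple bond, and each bears one hydrogen. As drawn, these two carbons are alike, and only the labels tell them apart. Which end goes where? Follow the labels: C6 goes to C3, and C7 goes to C2.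

What do you have on the right? You have `O=[C:2]1[CH:7]=[CH:6][C:3]1(C(F)(F)F)C(F)(F)F`, with a new four-membered ring of C2, C3, C6 and C7. C2 is now a ring carbon bearing the carbonyl oxygen. C3 is a ring carbon with four bonds to carbon, two of them to its trifluoromethyl groups. C6 and C7 share the double bond of the ring, and each bears its hydrogen.

Gas phase, electronic energies, barriers from the separated molecules; the geometries come from B3LYP-D3(BJ)/def2-SVP. At B3LYP-D3(BJ)/def2-SVP this step's barrier is 26.1 kcal/mol, at ωB97M-V/def2-TZVP 32.5 kcal/mol: a move by +6.4 kcal/mol. Eight of ten of the 51 steps of its class computed alike show a move between +5.7 kcal/mol and +7.8 kcal/mol, with a median of +6.7 kcal/mol: this step lies inside that span. A next step of this class computed alike: its barrier at B3LYP-D3(BJ)/def2-SVP plus the class's median, give or take 1.1 kcal/mol, is what to expect at ωB97M-V/def2-TZVP: it held in eight of ten or more of these steps. For this step the sum is 32.8 kcal/mol and the barrier at ωB97M-V/def2-TZVP 32.5 kcal/mol: 0.3 kcal/mol apart, within the allowance; with nothing added the two barriers lie 6.4 kcal/mol apart; this step is one of the 51 steps counted.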